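Student: When this diazo compound meets the ynone, which of the two new bonds is further along at the saddle point, and how high is the climb?

Let us begin with the drawing, `CC[C:4](C)=[N+:2]=[N-:6].CC(=O)[C:1]#[CH:3]>>CC[C@@:4]1(C)[N:2]=[N:6][CH:3]=[C:1]1C(C)=O`. To fix the names, partner A is `CC[C:4](C)=[N+:2]=[N-:6]`, which bears N2, C4 and N6, and partner B is `[CH:3]#[C:1]C(C)=O`, which bears C1 and C3. C4 carries an ethyl and a methyl group and is joined to N2, and N6 is the open end of the nitrogen pair. In the other molecule C1 bears the acetyl group, whereas C3 bears only a hydrogen. The new bond C4-C1 forms and the new bond N6-C3 forms, so a five-membered ring closes. In the product C4 has four carbon or nitrogen neighbours and no hydrogen.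

Before any number, here is what a forecaster made of the structures alone. The forecaster reasoned that C4 is the nucleophilic end of its molecule and N6 the electrophilic end. It reasoned that C3 should be the natural site of attack for a nucleophile on the ynone. The forecaster judged that the pairing asked about is therefore electronically mismatched, and it thought that the two alkyl groups on C4 would press against the acetyl-bearing C1. For both reasons it expected a barrier above what such additions commonly show, with the cost of uniting two molecules counted in. The forecaster also expected the C4-C1 contact to stay long and the open N6-C3 contact to run ahead in bond-order progress.

Now the saddle point itself, where the reacting atoms form a ring of five. The optimised structure has 2.36 Å for C4-C1 and 2.19 Å for N6-C3 at the transition state. On the carbon-carbon contact, the forecast of 2.45 Å for C4-C1 came out 0.09 Å too long, which counts as a hit. The forecast of 2.20 Å for N6-C3 came out 0.01 Å too long, which counts as a hit.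

How far has each bond come? A word on the yardstick: bond orders are Wiberg bond orders in the IAO basis and charges are IAO charges, at B3LYP-D3(BJ)/def2-SVP. In the calculation C4-C1 stands at 23% of its change in bond order at the transition state, and N6-C3 stands at 26% of its change in bond order. Followed from one end to the other, along the path N6-C3 and C4-C1 change together. As to which contact is the more developed, the blind forecast that N6-C3 would be further along than C4-C1 at the transition state does not hold: N6-C3 and C4-C1 are about equally far along at the transition state.

Only now the energy, and its convention comes with it: what follows is free energy (low modes after Grimme, 1 M) at ωB97M-V/def2-TZVP on geometries from B3LYP-D3(BJ)/def2-SVP in the gas phase wherever nothing else is named, with each barrier counted from the separated molecules. The calculation finds a barrier of 19.3 kcal/mol in free energy (low modes after Grimme, 1 M) above the separated molecules at ωB97M-V/def2-TZVP//B3LYP-D3(BJ)/def2-SVP in the gas phase. Set against that height, the blind forecast of 25.0 kcal/mol for the barrier in free energy (low modes after Grimme, 1 M) above the separated molecules at ωB97M-V/def2-TZVP//B3LYP-D3(BJ)/def2-SVP in the gas phase came out 5.7 kcal/mol too high.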